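Start with the drawing, `CC(=O)/[CH:3]=[N+:6](\C)[CH2-:4].CC(=O)N[CH:7]=[CH2:8]>>CC(=O)N[C@@H:7]1[CH2:4][N:6](C)[C@@H:3](C(C)=O)[CH2:8]1`, and ask which groups sit on the reacting atoms. C3 carries an acetyl group and is bonded to N6. N6 carries a methyl group, and C4 on its other side is a bare methylene end. On the alkene, C7 carries the acetamido group through its nitrogen, and C8 is a terminal methylene.

The step drawn here, read from left to right, is a 1,3-dipolar cycloaddition of an azomethine ylide to an alkene.

Partner A is `[CH2-:4]/[N+:6](C)=[CH:3]/C(C)=O`, which bears C3, C4 and N6, and partner B is `[CH2:8]=[CH:7]NC(C)=O`, which bears C7 and C8. Which bonds have to form? Two bonds form: C3-C8 and C4-C7. The product, `CC(=O)N[C@H]1C[C@H](C(C)=O)N(C)C1`, holds a five-membered ring.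

What would you expect from these structures alone? The forecaster reasoned that the acetyl group on C3 would drain negative charge from that end and make it the electrophilic one, which is probably mistaken: in the usual picture, C3 is enolate-like and the iminium-like C4 is the electrophilic end. On the same doubtful premise, it reasoned that C4 would keep the nucleophilic character with only hydrogens on it. The forecaster thought that the acetamido nitrogen would push electron density onto C8 and leave C7 the electrophilic end. On that reasoning, C4 with C7 should be the stronger pairing, so that bond should run ahead of C3-C8. The forecaster expected C4-C7 to be distinctly shorter at the transition state, with C3-C8 lagging behind. The forecaster assumed that the acetyl-bearing dipole would be less reactive than a bare one and that the alkene would be only modestly activated. Both should weigh on the barrier.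

Now go to the saddle point, which has the exo shape, with the carbonyl of the acetyl group on C3 turned s-cis to the C3-N6 double bond. The path runs in one stage. How long are the forming bonds there? The optimised structure has 2.37 Å for C3-C8 and 2.24 Å for C4-C7 at the transition state. The forecast of 2.50 Å for C3-C8 proved 0.13 Å too long, which counts as a hit. The forecast of 2.25 Å for C4-C7 proved 0.01 Å too long, which counts as a hit.

How far has each bond come? By bond order is meant the Wiberg bond order in the IAO basis, by charge the IAO charge, at B3LYP-D3(BJ)/def2-SVP. In the calculation, the bond order of C3-C8 at the transition state, 0.30, and that of C4-C7, 0.35, are about the same. C3-C8 has covered 31% of the way to its product bond order at the transition state, and C4-C7 has covered 37% of the way to its product bond order. For the pair of bonds you get a synchronicity of 0.92 at the transition state. The blind forecast that C4-C7 would be further along than C3-C8 at the transition state has the numbers leaning in its favour: they put C4-C7 ahead, though not by enough on every measure for a firm call. Look next at two bonds inside the partners, where the calculation has a C8-C7 bond order of 1.52 at the transition state and a C4-N6 bond order of 1.35.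

Where between reactant and product does this point lie? The two forming bonds have made 34% of their change in bond order on average. This is an early transition state.

And how high is the barrier? What follows is electronic energy at ωB97M-V/def2-TZVP on geometries from B3LYP-D3(BJ)/def2-SVP in the gas phase, with each barrier counted from the separated molecules, wherever nothing else is named. The calculation arrives at a barrier of 4.9 kcal/mol above the separated molecules, in electronic energy at ωB97M-V/def2-TZVP//B3LYP-D3(BJ)/def2-SVP in the gas phase. The blind forecast of 11.0 kcal/mol for the barrier in electronic energy above the separated molecules at ωB97M-V/def2-TZVP//B3LYP-D3(BJ)/def2-SVP in the gas phase proved 6.1 kcal/mol too high.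

What does it cost to bend each partner into shape, and what comes back? The 11.5 kcal/mol of electronic energy to distort partner A, the 9.0 kcal/mol of electronic energy to distort partner B and the electronic interaction energy of -18.2 kcal/mol between them add up to the barrier of 2.3 kcal/mol in electronic energy above the separated molecules at B3LYP-D3(BJ)/def2-SVP in the gas phase.

Where does the step end? It ends with a reaction energy that comes to -57.6 kcal/mol between the separate, relaxed molecules of the two sides, in electronic energy at ωB97M-V/def2-TZVP//B3LYP-D3(BJ)/def2-SVP in the gas phase.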